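`CC[B:6](CC)[CH2:9][C:1](C)=[O:7]`

Let us take this slowly, with the drawing in front of us. We have two ethyl groups on boron B6, and the third bond from B6 goes to the methylene carbon C9. Next to C9 sits the carbonyl carbon C1, which carries a methyl group and the oxygen O7. Here is the step as drawn: `CC[B:6](CC)[CH2:9][C:1](C)=[O:7]>>CC[B:6](CC)[O:7][C:1](C)=[CH2:9]`

As drawn, from left to right, this step is a 1,3-shift of boron from carbon to oxygen in an alpha-boryl ketone.

We read the right-hand side the same way. There B6 still has its two ethyl groups, O7 stands between B6 and C1, and C9 has become a terminal methylene on C1. So B6-O7 forms and B6-C9 breaks, while C9-C1 rises to a double bond and C1-O7 drops to a single bond.

What would we say from the structures alone? One would expect the lone pair on O7 to begin donating into the empty orbital on B6 while B6-C9 is still intact. The forecaster reasoned that B6-O7 would change before B6-C9. It judged that trading a weaker bond from boron to carbon for a strong one to oxygen should make the step clearly downhill, and that the transition state should therefore sit early. It expected the barrier to carry a cost because boron would have to distort from planar toward tetrahedral. The forecaster pictured one stage through a single transition state.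

Now we walk the path, and we need two conventions on the board. Barriers are counted from the minimum at the reactant end of the path; unless something else is named they are given in electronic energy, in the gas phase, at B3LYP-D3(BJ)/def2-SVP. Also, bond orders are Wiberg bond orders in the IAO basis.

From here on we keep our eyes on B6 and its two bonds, B6-O7 and B6-C9. At 1% of the stretch of the path in which the bonds change the electronic energy at B3LYP-D3(BJ)/def2-SVP in the gas phase is 1.4 kcal/mol above the minimum at the reactant end of the path, with B6-O7 at 2.30 Å (bond order 0.14), B6-C9 at 1.61 Å (0.93).

Where does the transition state lie? The transition state comes at 43% of the stretch of the path in which the bonds change. On its position, the blind forecast that the transition state would be early does not hold: the two forming and breaking bonds have made 51% of their change in bond order at the transition state, on average: by that measure (under 40% early, over 60% late) it is central; where it lies on the way, in per cent of the stretch, is another measure.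

How high is that saddle point? The calculation gives a 6.8 kcal/mol barrier in electronic energy above the minimum at the reactant end of the path at ωB97M-V/def2-TZVP//B3LYP-D3(BJ)/def2-SVP in the gas phase, and beside it stands an 8.2 kcal/mol barrier in electronic energy above the minimum at the reactant end of the path at B3LYP-D3(BJ)/def2-SVP in the gas phase. The blind forecast of 12.0 kcal/mol for the barrier in electronic energy above the minimum at the reactant end of the path at B3LYP-D3(BJ)/def2-SVP in the gas phase was 3.8 kcal/mol too high.

Do B6-O7 and B6-C9 change together or one after the other? B6-O7 reaches half of its change at 38% of the stretch of the path in which the bonds change, and B6-C9 reaches half of its change at 45% of that stretch. The blind forecast that B6-O7 would change before B6-C9 along the path has the numbers leaning its way: they put B6-O7 ahead, though not by enough on every measure for a firm call.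

We look once more at B6-O7 and B6-C9. At 100% of the stretch of the path in which the bonds change the electronic energy at B3LYP-D3(BJ)/def2-SVP in the gas phase is 11.4 kcal/mol below the minimum at the reactant end of the path, with B6-O7 at 1.39 Å (bond order 1.10), B6-C9 at 2.88 Å (0.02). At 100% of that stretch the path is not yet at its end: the energy there lies 7.2 kcal/mol above the minimum at the product end of the path. The step comes out with a -18.6 kcal/mol reaction energy in electronic energy between the minima at the two ends of the path at B3LYP-D3(BJ)/def2-SVP in the gas phase. The blind forecast that the path would run in one stage holds: along the path the bonds change in one stage.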